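`C[S:9][O:8][CH2:4][C:5]#[C:1]c1c(F)c(F)c(F)c(F)c1F`

Notes to self on the sulfenate step. On the left, a methyl group sits on S9, S9 is bonded to O8, and O8 is bonded to the methylene carbon C4. C4 is attached to the alkyne carbon C5, and the other alkyne carbon, C1, carries the pentafluorophenyl ring.

The reaction as drawn is `C[S:9][O:8][CH2:4][C:5]#[C:1]c1c(F)c(F)c(F)c(F)c1F>>C[S@@:9](=[O:8])[C:1](c1c(F)c(F)c(F)c(F)c1F)=[C:5]=[CH2:4]`.

As drawn, from left to right, this step is a [2,3]-sigmatropic rearrangement of a propargylic sulfenate to an allenyl sulfoxide.

Reading the two sides, C1-S9 forms and C4-O8 breaks. C5-C4 rises to a double bond, and so does O8-S9. C1-C5 drops from a triple to a double bond. S9, O8, C4, C5 and C1 make up a ring of five atoms at the transition state.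

The forecaster reasoned that the pentafluorophenyl ring would drain electron density from C1 and that sulfur would reach that carbon readily. It thought the small methyl on S9 would offer no resistance. The forecaster expected the climb to the saddle point to be easy. The forecaster argued that a weak sulfur-oxygen single bond would give way to a strong sulfinyl bond. It judged that the allene would cost some energy but that sulfoxide formation would outweigh that cost, so the step should run clearly downhill.

Now the energies. The level is ωB97M-V/def2-TZVP//B3LYP-D3(BJ)/def2-SVP in the gas phase and the energies are given in electronic energy, unless something else is named; a barrier is counted from the reactant at its lowest located minimum.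

The calculation finds a barrier in electronic energy above the reactant at its lowest located minimum at ωB97M-V/def2-TZVP//B3LYP-D3(BJ)/def2-SVP in the gas phase that comes to 23.7 kcal/mol. On the height of the climb, the blind forecast of 16.0 kcal/mol for the barrier in electronic energy above the reactant at its lowest located minimum at ωB97M-V/def2-TZVP//B3LYP-D3(BJ)/def2-SVP in the gas phase was 7.7 kcal/mol too low.

Where does the count start? The minimum at the reactant end of the path is a starting point of its own, and from there the saddle point stands at a barrier in electronic energy above the minimum at the reactant end of the path at ωB97M-V/def2-TZVP//B3LYP-D3(BJ)/def2-SVP in the gas phase that comes to 23.7 kcal/mol.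

Next question: what do other levels give on the same geometries? With the saddle point and the minima on both sides kept as optimised at B3LYP-D3(BJ)/def2-SVP, the barrier in electronic energy above the reactant at its lowest located minimum in the gas phase comes to 22.6 kcal/mol at B3LYP-D3(BJ)/def2-SVP, 27.8 kcal/mol at M06-2X/6-311+G(d,p), 29.5 kcal/mol at ωB97X-D/def2-SVP, 24.7 kcal/mol at ωB97X-D/def2-TZVP and 23.7 kcal/mol at ωB97M-V/def2-TZVP.

Taking the geometry's own level as the reference, going from B3LYP-D3(BJ)/def2-SVP to M06-2X/6-311+G(d,p)//B3LYP-D3(BJ)/def2-SVP, in electronic energy in the gas phase, raises the barrier, counted from the reactant at its lowest located minimum, by 5.2 kcal/mol. Next in the row, going from B3LYP-D3(BJ)/def2-SVP to ωB97X-D/def2-SVP//B3LYP-D3(BJ)/def2-SVP, in electronic energy in the gas phase, raises the barrier, counted from the reactant at its lowest located minimum, by 6.8 kcal/mol. Closing the row, going from B3LYP-D3(BJ)/def2-SVP to ωB97X-D/def2-TZVP//B3LYP-D3(BJ)/def2-SVP, in electronic energy in the gas phase, raises the barrier, counted from the reactant at its lowest located minimum, by 2.1 kcal/mol.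

Continuum media come last. Starting with acetonitrile, going from the gas phase to a conductor-like polarizable continuum model of acetonitrile at B3LYP-D3(BJ)/def2-SVP, in electronic energy, moves the barrier, counted from the reactant at its lowest located minimum, by 0.2 kcal/mol, which counts as about the same. A second model of that solvent tells us that going from the gas phase to the SMD (solvation model based on density) continuum model of acetonitrile at B3LYP-D3(BJ)/def2-SVP, in electronic energy, moves the barrier, counted from the reactant at its lowest located minimum, by 0.0 kcal/mol, which counts as about the same. Turning to toluene, going from the gas phase to a conductor-like polarizable continuum model of toluene at B3LYP-D3(BJ)/def2-SVP, in electronic energy, moves the barrier, counted from the reactant at its lowest located minimum, by 0.1 kcal/mol, which counts as about the same. The other toluene model completes the set, and going from the gas phase to the SMD (solvation model based on density) continuum model of toluene at B3LYP-D3(BJ)/def2-SVP, in electronic energy, moves the barrier, counted from the reactant at its lowest located minimum, by 0.3 kcal/mol, which counts as about the same.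

Where does the step lead?

The path ends with a reaction energy of 0.2 kcal/mol in electronic energy between the minima at the two ends of the path at ωB97M-V/def2-TZVP//B3LYP-D3(BJ)/def2-SVP in the gas phase.

The geometry's own level has a reaction energy of 9.9 kcal/mol in electronic energy between the minima at the two ends of the path at B3LYP-D3(BJ)/def2-SVP in the gas phase.

The calculation also has a reaction energy of -0.9 kcal/mol in electronic energy between the separate, relaxed molecules of the two sides at ωB97M-V/def2-TZVP//B3LYP-D3(BJ)/def2-SVP in the gas phase.

The blind forecast of -19.0 kcal/mol for the reaction energy in electronic energy between the separate, relaxed molecules of the two sides at ωB97M-V/def2-TZVP//B3LYP-D3(BJ)/def2-SVP in the gas phase was 18.1 kcal/mol too low.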